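`CS/[CH:4]=[CH:1]/[CH:9]=[CH2:8].CCC[CH:3]=[O:7]`

One position varies here: the group on C4. Five groups go there: methylthio, methoxymethyl, fluoro, methyl and acetyl. Everything else in the reaction stays the same from member to member. I start from a drawing, and I take the methylthio member for it: `CS/[CH:4]=[CH:1]/[CH:9]=[CH2:8].CCC[CH:3]=[O:7]>>CCC[C@H:3]1[CH2:8][CH:9]=[CH:1][C@H:4](SC)[O:7]1`.

Two molecules go in. The diene is `[CH2:8]=[CH:9]/[CH:1]=[CH:4]/SC`, and the aldehyde is `CCC[CH:3]=[O:7]`. That aldehyde is the partner in all five members. What has to happen? C8-C3 forms, and C4-O7 forms. C8 is the bare methylene end of the diene. C3 is the aldehyde carbon, the one carrying the propyl chain, and O7 is its oxygen. C3-O7 drops to a single bond. C8-C9 drops to a single bond as well, and so does C1-C4. C9-C1 rises to a double bond. At the transition state the reacting atoms form a ring of six atoms: C8, C9, C1, C4, O7 and C3. The product is `CCC[C@H:3]1[CH2:8][CH:9]=[CH:1][C@H:4](SC)[O:7]1`, a ring of six atoms with one oxygen in it. C9-C1 is the one double bond left in that ring. O7 has C3 on one side and C4 on the other.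

Now I place the variation. The group stands directly on C4, a reacting atom, the one that takes up O7. Three bonds of the diene chain lie between C4 and C8. The other dienes are `C=C/C=C/COC`, `C=C/C=C/F`, `C=C/C=C/C` and `C=C/C=C/C(C)=O`, in the order methoxymethyl, fluoro, methyl, acetyl.

I sort them by the atom bonded to C4. The methylthio member puts sulfur there, and the fluoro member puts fluorine there. The methoxymethyl, methyl and acetyl members put carbon there. That gives me two groups, and I commit to them. Inside the carbon group there are still differences. The methyl carbon carries hydrogens alone. The methoxymethyl carbon carries two hydrogens and an ether oxygen. The acetyl carbon is a carbonyl carbon. In the products the same split shows. In `CCC[C@H:3]1[CH2:8][CH:9]=[CH:1][C@H:4](F)[O:7]1` C4 ends up bonded to oxygen and fluorine. In `CCC[C@@H:3]1[CH2:8][CH:9]=[CH:1][C@@H:4](C(C)=O)[O:7]1` C4 ends up bonded to oxygen and a carbonyl carbon.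

Two questions are open. How high is the barrier in each member? And which other quantity changes along with it?

Now I need energies. Unless something else is named, barriers are counted from the separated molecules and given in electronic energy, in the gas phase, at ωB97M-V/def2-TZVP//B3LYP-D3(BJ)/def2-SVP. The members are compared by their exo transition states, and the endo ones are left out. I set one member of each group side by side. In the calculation, the barrier in electronic energy above the separated molecules at ωB97M-V/def2-TZVP//B3LYP-D3(BJ)/def2-SVP in the gas phase for the methylthio member, 23.5 kcal/mol, and that for the methoxymethyl member, 23.6 kcal/mol, are about the same. I take the next such pair. On the computed surface, the barrier in electronic energy above the separated molecules at ωB97M-V/def2-TZVP//B3LYP-D3(BJ)/def2-SVP in the gas phase for the fluoro member, 24.4 kcal/mol, and that for the methyl member, 24.8 kcal/mol, are about the same. One member is still open, the acetyl one. In the computed series, the highest barrier in electronic energy above the separated molecules at ωB97M-V/def2-TZVP//B3LYP-D3(BJ)/def2-SVP in the gas phase in the series is 28.1 kcal/mol, for the acetyl member. Across all five, the calculation finds a range of 4.6 kcal/mol between the lowest and the highest value of the barrier in electronic energy above the separated molecules at ωB97M-V/def2-TZVP//B3LYP-D3(BJ)/def2-SVP in the gas phase in the series.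

That settles the heights. Next I look at the transition states themselves. Each has two distances to read, one for each new bond. I start with the bond at the methylene end. Across the optimised structures, in rising order of the length of C8-C3 at the transition state: the methylthio member, 1.94 Å; the acetyl member, 1.98 Å; the methoxymethyl member, 2.03 Å, and the methyl member, 2.04 Å, about the same; the fluoro member, 2.08 Å.

Does the C8-C3 distance at the transition state go along with the barrier?

Among the five members, in three of the five pairs that differ in both, the lower barrier in electronic energy above the separated molecules at ωB97M-V/def2-TZVP//B3LYP-D3(BJ)/def2-SVP in the gas phase goes with the longer C8-C3 distance at the transition state, in the other two with the shorter: the two do not go one way together; in one further pair the barrier differs though that distance does not.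

The other new bond is C4-O7, at the atom that carries the group. Its distances come out like this in the optimised structures: in rising order of the length of C4-O7 at the transition state: the fluoro member, 2.03 Å; the methyl member, 2.07 Å, and the acetyl member, 2.09 Å, and the methoxymethyl member, 2.09 Å, about the same; the methylthio member, 2.18 Å.

Distances give me one measure. Bond orders give me another. The bond orders are of Wiberg's kind, in the IAO basis, at B3LYP-D3(BJ)/def2-SVP. How far have the two new bonds come in each member? I go group by group, sulfur and fluorine on C4 to begin with. The two forming bonds have made 39% of their change in bond order on average at the transition state of the methylthio member, and the transition state of the methylthio member is early. The two forming bonds have made 37% of their change in bond order on average at the transition state of the fluoro member, and the transition state of the fluoro member is early.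

Then the three members with carbon on C4. The two forming bonds have made 40% of their change in bond order on average at the transition state of the methoxymethyl member, and the transition state of the methoxymethyl member is central. The two forming bonds have made 41% of their change in bond order on average at the transition state of the methyl member, and the transition state of the methyl member is central. The two forming bonds have made 42% of their change in bond order on average at the transition state of the acetyl member, and the transition state of the acetyl member is central.

How evenly do the two bonds change? Computed for all five, in rising order of the synchronicity at the transition state: the methylthio member, 0.65; the acetyl member, 0.79, and the fluoro member, 0.81, and the methoxymethyl member, 0.81, and the methyl member, 0.82, about the same. I pick out two members and look at their bonds one against the other. Which of the two new bonds has come further in the methylthio member? At the transition state of the methylthio member, C4-O7 is less advanced than C8-C3. And in the acetyl member? At the transition state of the acetyl member, C8-C3 is further along than C4-O7.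

I have one quantity left, and it belongs to the two ends of the reaction: the diene and the aldehyde on one side, the ring on the other. Computed for the five members, in rising order of the reaction energy in electronic energy between the separate, relaxed molecules of the two sides at ωB97M-V/def2-TZVP//B3LYP-D3(BJ)/def2-SVP in the gas phase: the fluoro member, -36.2 kcal/mol; the methylthio member, -29.7 kcal/mol; the methoxymethyl member, -27.6 kcal/mol, and the methyl member, -27.0 kcal/mol, about the same; the acetyl member, -24.3 kcal/mol.

Does the reaction energy go along with the barrier here?

Among the five members, in every pair that differs in both, the lower barrier in electronic energy above the separated molecules at ωB97M-V/def2-TZVP//B3LYP-D3(BJ)/def2-SVP in the gas phase goes with the lower reaction energy between the separate, relaxed molecules of the two sides; in one further pair the barrier differs though the reaction energy does not.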